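Two molecules meet in this step, and what sits at their reacting atoms can be read off as drawn. In the imine `C/[N:8]=[CH:2]/C`, C2 carries a methyl group and a hydrogen, N8 carries a methyl group, and a double bond joins these two atoms. In `C#[C:3][NH:4]C`, N4 is a secondary amine nitrogen with three substituents: a methyl group, a hydrogen and an ethynyl group, whose inner carbon is C3. The outer carbon of that triple bond bears a hydrogen. Neither molecule holds a ring or a formal charge. The step as drawn is `C/[N:8]=[CH:2]/C.C#[C:3][NH:4]C>>C#[C:3][N:8](C)[C@H:2](C)[NH:4]C`.

The steps of its class are taken from two public data sets and computed anew: those in which the same pattern of bonds between the same elements forms, breaks and changes in order.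

Four bonds change in this step. N4-C2 forms, a new bond from the amine nitrogen to the imine carbon. C3-N8 forms, a new bond from the inner ethynyl carbon to the imine nitrogen. N4-C3 breaks, which parts the ethynyl group from N4. C2-N8 drops to a single bond. At the saddle point the reacting atoms form a ring of four atoms, taken in the order N4, C2, N8, C3. The carbon-carbon triple bond stays a triple bond as drawn, and the methyl groups stay on their atoms. In the product the ethynyl group stands on N8, beside its methyl group. C2 now bears two nitrogens, N4 and N8, together with its methyl group and hydrogen, and it is drawn as a stereocentre of one configuration. N4 now bears C2 in place of the ethynyl group.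

Geometries from B3LYP-D3(BJ)/def2-SVP; on them electronic energies in the gas phase, barriers from the separated molecules. The barrier of this step: 54.5 kcal/mol at B3LYP/def2-SVP; 47.1 kcal/mol at B3LYP-D3(BJ)/def2-SVP; the move, -7.4 kcal/mol. Its class, 106 steps computed alike, has a median of -6.7 kcal/mol for that change, with eight of ten from -8.1 kcal/mol to -5.1 kcal/mol: this step lies inside that span. What to allow for on a next step of this class computed alike: 1.6 kcal/mol around the barrier at B3LYP/def2-SVP with the class's median added, as in eight of ten or more of these steps. For this step the sum is 47.8 kcal/mol and the barrier at B3LYP-D3(BJ)/def2-SVP 47.1 kcal/mol: 0.7 kcal/mol apart, within the allowance; with nothing added the two barriers lie 7.4 kcal/mol apart; this step is one of the 106 steps counted.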